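In `CNC(=O)[C:6](/[CH:7]=[CH:9]/CCC[CH:2]=[CH2:3])=[CH2:5]>>CNC(=O)[C:6]1=[CH:7][C@@H:9]2CCC[C@H:2]2[CH2:3][CH2:5]1`, the amide group sits on C6, between the terminal methylene carbon C5 and C7. C9 carries a chain of three methylene groups that ends at C2, the inner carbon of the terminal double bond C2-C3. As drawn, from left to right, this step is an intramolecular Diels-Alder reaction. Two bonds form, C9-C2 and C5-C3. C7-C6 rises to a double bond, while C9-C7, C6-C5 and C2-C3 each drop to a single bond. The product `CNC(=O)C1=C[C@@H]2CCC[C@H]2CC1` holds a six-membered ring fused to a five-membered ring, with the amide group on its remaining double bond. The ring fusion at the saddle point treated here is trans.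

The forecaster reasoned that the terminal alkene would be a poor partner and that the amide would help only weakly. It reasoned that the electronic barrier should lie near that of a plain diene with ethylene. It expected the short tether to pay for reaching across the trans junction and the staggered chain to win that cost back. A twist of the diene into its reactive shape should add to the climb. Turning two pi bonds into two sigma bonds should release much energy. The forecaster expected the trans fusion and a loss of the amide's conjugation to return part of it, but was mistaken about the amide, which stays conjugated in the product, with the C7-C6 double bond.

Barriers are counted from the reactant at its lowest located minimum; unless something else is named they are given in electronic energy, in the gas phase, at ωB97M-V/def2-TZVP//B3LYP-D3(BJ)/def2-SVP. The calculation arrives at a barrier of 25.1 kcal/mol in electronic energy above the reactant at its lowest located minimum at ωB97M-V/def2-TZVP//B3LYP-D3(BJ)/def2-SVP in the gas phase. The blind forecast of 27.0 kcal/mol for the barrier in electronic energy above the reactant at its lowest located minimum at ωB97M-V/def2-TZVP//B3LYP-D3(BJ)/def2-SVP in the gas phase came out 1.9 kcal/mol too high, which counts as a hit.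

Zero-point energy is the vibrational energy that a molecule keeps even in its lowest state. With this term the step has a barrier of 25.6 kcal/mol in electronic energy with zero-point energy above the reactant at its lowest located minimum at ωB97M-V/def2-TZVP//B3LYP-D3(BJ)/def2-SVP in the gas phase. Enthalpy comes next, with a barrier of 24.5 kcal/mol in enthalpy above the reactant at its lowest located minimum at ωB97M-V/def2-TZVP//B3LYP-D3(BJ)/def2-SVP in the gas phase. The free energy of the saddle point gives a barrier of 28.0 kcal/mol in free energy (harmonic, 1 atm) above the reactant at its lowest located minimum at ωB97M-V/def2-TZVP//B3LYP-D3(BJ)/def2-SVP in the gas phase. Going from electronic energy to free energy (harmonic, 1 atm) at B3LYP-D3(BJ)/def2-SVP in the gas phase raises the barrier, counted from the reactant at its lowest located minimum, by 2.8 kcal/mol. A new treatment of the low modes brings a barrier of 27.2 kcal/mol in free energy (low modes after Grimme, 1 atm) above the reactant at its lowest located minimum at ωB97M-V/def2-TZVP//B3LYP-D3(BJ)/def2-SVP in the gas phase. A change of standard state brings a barrier of 28.0 kcal/mol in free energy (harmonic, 1 M) above the reactant at its lowest located minimum at ωB97M-V/def2-TZVP//B3LYP-D3(BJ)/def2-SVP in the gas phase. Its low-mode counterpart is a barrier of 27.2 kcal/mol in free energy (low modes after Grimme, 1 M) above the reactant at its lowest located minimum at ωB97M-V/def2-TZVP//B3LYP-D3(BJ)/def2-SVP in the gas phase.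

A second starting point remains for the count. Here the step has a barrier of 22.8 kcal/mol in electronic energy above the minimum at the reactant end of the path at ωB97M-V/def2-TZVP//B3LYP-D3(BJ)/def2-SVP in the gas phase.

The step ends at the product. The geometry level reaches a reaction energy in electronic energy between the minima at the two ends of the path at B3LYP-D3(BJ)/def2-SVP in the gas phase that comes to -36.9 kcal/mol. The step shows a reaction energy in electronic energy between the minima at the two ends of the path at ωB97M-V/def2-TZVP//B3LYP-D3(BJ)/def2-SVP in the gas phase that comes to -39.7 kcal/mol. The two sides have a reaction energy in electronic energy between the separate, relaxed molecules of the two sides at ωB97M-V/def2-TZVP//B3LYP-D3(BJ)/def2-SVP in the gas phase that comes to -37.6 kcal/mol. The blind forecast of -36.0 kcal/mol for the reaction energy in electronic energy between the separate, relaxed molecules of the two sides at ωB97M-V/def2-TZVP//B3LYP-D3(BJ)/def2-SVP in the gas phase came out 1.6 kcal/mol too high, which counts as a hit.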